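`C=[CH:9][CH2:4][C:2](=O)[NH2:6]`

One bond has to be made and two have to be broken: N6-C9 forms, while C4-C9 breaks and C2-N6 breaks. The starting amide is `C=[CH:9][CH2:4][C:2](=O)[NH2:6]`. In it the methylene carbon C4 links the vinyl carbon C9 to the carbonyl carbon C2, and C2 carries the amino nitrogen N6. The amino group therefore passes from C2 to C9, and C9 gives up its bond to C4. What remains of the acyl part is `O=[C:2]=[CH2:4]`, in which C4-C2 rises to a double bond; the vinyl part leaves with the nitrogen as `C=[CH:9][NH2:6]`. At the saddle point the reacting atoms C2, C4, C9 and N6 form a ring of four atoms. The geometries of the saddle point and of the minima on both sides of it were optimised at B3LYP-D3(BJ)/def2-SVP in the gas phase, and every other level enters as a single point on these geometries.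

Two questions are open. How high is the barrier of this step at the level of the geometries? And what do the other three levels make of the same saddle point? As a convention for what comes next, energies are given in electronic energy at B3LYP-D3(BJ)/def2-SVP in the gas phase, unless something else is named, and a barrier is counted from the minimum at the reactant end of the path. For the step, on the geometries optimised at B3LYP-D3(BJ)/def2-SVP, the saddle point's and those of the minima on both sides, the barrier in electronic energy above the minimum at the reactant end of the path in the gas phase comes to 93.1 kcal/mol at B3LYP-D3(BJ)/def2-SVP, 93.4 kcal/mol at B3LYP/def2-SVP, 93.8 kcal/mol at M06-2X/def2-TZVP and 93.9 kcal/mol at ωB97M-V/def2-TZVP.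

The energy of the products relative to the amide is a separate matter. The geometry's own level yields a 36.5 kcal/mol reaction energy in electronic energy between the minima at the two ends of the path at B3LYP-D3(BJ)/def2-SVP in the gas phase. Omitting the correction term leaves a 35.4 kcal/mol reaction energy in electronic energy between the minima at the two ends of the path at B3LYP/def2-SVP//B3LYP-D3(BJ)/def2-SVP in the gas phase. Next stands a 35.6 kcal/mol reaction energy in electronic energy between the minima at the two ends of the path at M06-2X/def2-TZVP//B3LYP-D3(BJ)/def2-SVP in the gas phase. The fourth level returns a 36.5 kcal/mol reaction energy in electronic energy between the minima at the two ends of the path at ωB97M-V/def2-TZVP//B3LYP-D3(BJ)/def2-SVP in the gas phase.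

How far does each of the other levels move the barrier against the geometry's own level? Taken in the same order, in electronic energy in the gas phase, the change from B3LYP-D3(BJ)/def2-SVP to B3LYP/def2-SVP//B3LYP-D3(BJ)/def2-SVP moves the barrier, counted from the minimum at the reactant end of the path, by 0.3 kcal/mol, which counts as about the same. For the next level, in electronic energy in the gas phase, the change from B3LYP-D3(BJ)/def2-SVP to M06-2X/def2-TZVP//B3LYP-D3(BJ)/def2-SVP moves the barrier, counted from the minimum at the reactant end of the path, by 0.7 kcal/mol, which counts as about the same. For the remaining level, in electronic energy in the gas phase, the change from B3LYP-D3(BJ)/def2-SVP to ωB97M-V/def2-TZVP//B3LYP-D3(BJ)/def2-SVP moves the barrier, counted from the minimum at the reactant end of the path, by 0.8 kcal/mol, which counts as about the same.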